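Question: which bonds are made and broken in `FC(F)(F)c1cccc[c:1]1[N+:3]#[C-:2]>>FC(F)(F)c1cccc[c:1]1[C:2]#[N:3]`, and what stands at the reacting atoms?

The step drawn here, read from left to right, is a rearrangement of an isocyanide to a nitrile.

One bond has to be made, C1-C2, and one has to be broken, C1-N3. Each side of the arrow is a single molecule, and the two are built from the same atoms. The reactant is a benzene ring that bears an isocyano group on C1 and a trifluoromethyl group on the adjacent ring carbon. The isocyano group is attached to the ring through N3, and C2 is its terminal atom, joined to N3 by a triple bond. As drawn, N3 carries a formal positive charge and C2 a formal negative charge. The product is a nitrile whose cyano group is attached to C1 through C2. Here N3 is the terminal atom, and the drawing of the product puts a formal charge on neither C2 nor N3. C2 has one bonded neighbour in the reactant and two in the product, while N3 has two in the reactant and one in the product. The reacting atoms are thus one ring carbon and the two atoms of the group that it carries, and the trifluoromethyl group stands one ring position away from C1.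

In this class one molecule becomes another; for both reaction energies the reactant side's energy is taken off the product side's: a difference between the reactant and the product, each at its lowest located minimum; the geometries, the harmonic frequencies and the energies all come from one level, B3LYP-D3(BJ)/def2-SVP in the gas phase; 298.15 K, every species an ideal gas at 1 atm. This step's reaction energy: -18.9 kcal/mol in electronic energy, -18.7 kcal/mol in free energy; the correction is +0.2 kcal/mol. For the 14,077 computed steps of whatever class in which one molecule becomes another, the largest with 26 non-hydrogen atoms, the correction has a median of 0.0 kcal/mol, and four in five lie between -1.7 kcal/mol and +2.8 kcal/mol; so a step of no known class is estimated by its electronic reaction energy unchanged, with 2.8 kcal/mol as the margin. +0.4 kcal/mol is the median correction of 192 counted steps of this one class; four in five of them lie from +0.1 kcal/mol to +0.5 kcal/mol; this step's own correction lies inside that range. With the class known, add 0.4 kcal/mol to a further step's electronic reaction energy to get the one in free energy, with a margin of 0.3 kcal/mol (how far that range reaches from its median); such a margin covers the correction alone and says nothing of how accurate either reaction energy is. Here the rule by the count of molecules leaves -18.9 kcal/mol as it stands, and the calculation gives -18.7 kcal/mol: a gap of 0.2 kcal/mol, inside that rule's margin of 2.8 kcal/mol. Worked with the class's median, -18.9 kcal/mol plus 0.4 kcal/mol comes to -18.5 kcal/mol, 0.2 kcal/mol from the computed -18.7 kcal/mol, inside the class's margin of 0.3 kcal/mol; the two estimates are equally close.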